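In `C[N:2]1[CH:4]=[C:3](C2CCC2)[C:1](=O)[C:8]1=[O:6]` a methyl group sits on the ring nitrogen N2 and a cyclobutyl group on C3, while C1 and C8 are neighbouring carbonyl carbons in the five-membered ring, with O6 on C8. C8 stands between N2 and C1, and C4 links N2 to C3. The step as drawn is `C[N:2]1[CH:4]=[C:3](C2CCC2)[C:1](=O)[C:8]1=[O:6]>>C/[N:2]=[CH:4]/[C:3](C1CCC1)=[C:1]=O.[C-:8]#[O+:6]`. As drawn, from left to right, this step is a loss of carbon monoxide from a pyrrole-2,3-dione to an imidoylketene. Two bonds break, N2-C8 and C8-C1, and C8 leaves with O6 as carbon monoxide, while N2-C4 rises to a double bond, C1-C3 rises to a double bond, C8-O6 rises to a triple bond and C3-C4 drops to a single bond.

One would expect the bond between the two carbonyl carbons C8 and C1 to be weak and cheap to stretch. The forecaster reasoned that N2-C8 should resist stretching because the lone pair on N2 would be donated into the C8 carbonyl. It reasoned that this bond would give way only once N2 could donate toward C4 instead. The forecaster concluded that C8-C1 would change before N2-C8. It expected a path in one stage with no hidden intermediate. The forecaster judged the loss of carbon monoxide from this ring to be thermally accessible but not facile. The forecaster expected the separated products to lie above the reactant in electronic energy, and it judged the transition state central.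

Unless something else is named, barriers are counted from the minimum at the reactant end of the path and given in electronic energy, in the gas phase, at B3LYP-D3(BJ)/def2-SVP. By bond order is meant the Wiberg bond order in the IAO basis. Attention goes to N2, C8 and C1. In the calculation, the point at 26% of the stretch of the path in which the bonds change has an electronic energy at B3LYP-D3(BJ)/def2-SVP in the gas phase of 31.1 kcal/mol above the minimum at the reactant end of the path, with 1.69 Å for N2-C8 (bond order 0.76), 1.87 Å for C8-C1 (0.66).

Where does the transition state lie? The transition state lies at 56% of the stretch of the path in which the bonds change. The blind forecast that the transition state would be central does not hold: the two breaking bonds have made 72% of their change in bond order at the transition state, on average: by that measure (under 40% early, over 60% late) it is late; where it lies on the way, in per cent of the stretch, is another measure. How high does it stand? The calculation gives a 44.5 kcal/mol barrier in electronic energy above the minimum at the reactant end of the path at ωB97M-V/def2-TZVP//B3LYP-D3(BJ)/def2-SVP in the gas phase. Next to it stands a 45.6 kcal/mol barrier in electronic energy above the minimum at the reactant end of the path at B3LYP-D3(BJ)/def2-SVP in the gas phase. The blind forecast of 32.0 kcal/mol for the barrier in electronic energy above the minimum at the reactant end of the path at B3LYP-D3(BJ)/def2-SVP in the gas phase came out 13.6 kcal/mol too low.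

In what sequence do N2-C8 and C8-C1 change? N2-C8 has made half of its change by 36% of the stretch of the path in which the bonds change, and C8-C1 has made half of its change by 44% of that stretch. The blind forecast that C8-C1 would change before N2-C8 along the path has these numbers leaning against it: they put N2-C8 ahead, though not by enough on every measure for a firm call. Now the shape of the path. The forecast that the path would run in one stage holds: the path runs in one stage.

N2, C8 and C1 remain the atoms to follow. The point at 74% of the stretch of the path in which the bonds change has an electronic energy at B3LYP-D3(BJ)/def2-SVP in the gas phase of 44.2 kcal/mol above the minimum at the reactant end of the path, with 2.31 Å for N2-C8 (bond order 0.18), 2.44 Å for C8-C1 (0.12). At 74% of that stretch the path is not yet at its end: the energy there lies 7.6 kcal/mol above the minimum at the product end of the path. The step has a reaction energy of 36.6 kcal/mol in electronic energy between the minima at the two ends of the path at B3LYP-D3(BJ)/def2-SVP in the gas phase. With the geometries unchanged, a better level, ωB97M-V/def2-TZVP, gives this step a reaction energy of +28.5 kcal/mol.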